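Let us put the reactant `C=[C:8](O)[C@H:6](C)[NH:9][C:4](N)=O` on the board and read off what sits where. C6 is the stereogenic carbon; it carries a methyl group, a hydrogen, the nitrogen N9 and the carbon C8. C8 is the inner carbon of an enol: it bears a hydroxyl group and is doubly bonded to a terminal methylene. N9 carries one hydrogen and is bonded to C4, the carbonyl carbon of the urea, which also holds an amino group. On the other side of the arrow we have two molecules, `[H]/[N:9]=[CH:6]/C` and `C=[C:8](O)[C:4](N)=O`.

Which bonds have to change? C6-C8 breaks and N9-C4 breaks, while C4-C8 forms. C6-N9 rises to a double bond. The four atoms C8, C6, N9 and C4 make up a ring of four at the transition state, so the enol carbon is handed from one ring neighbour of the nitrogen to the other.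

What would one say from the drawing alone? The forecaster reasoned that a four-membered cyclic transition state trading two sigma bonds for one sigma bond and a pi bond should be costly. It thought that C8 would attack C4 readily as an enol carbon (a mistake, since the nucleophilic carbon of this enol is the terminal methylene), and that N9 would take up the developing imine character well. The forecaster argued that giving up the amide-type stabilisation of the urea should count against this, so it expected a barrier that is high for a thermal step. On geometry, the forecaster pictured C8 roughly between C6 and C4. It reasoned that C4-C8 would need only to contract from a nonbonded separation, while C6-C8 would have to stretch from a single bond. It expected the breaking of C6-C8 to be further along in bond order than the forming of C4-C8, because the carbamoyl unit was thought to be pushed off by the developing double bond while the new bond would only be beginning.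

Now the picture at the saddle point. The calculation gives lengths of 1.90 Å for C4-C8 and 2.10 Å for C6-C8 and 1.57 Å for N9-C4 at the transition state. On the forming bond: the forecast of 2.05 Å for C4-C8 was 0.15 Å too long, which counts as a hit. On the breaking carbon-carbon bond: the forecast of 2.10 Å for C6-C8 was exactly right, which counts as a hit.

How far has each bond come? A word on the yardstick: the charges are IAO charges and the bond orders are of Wiberg's kind, in the IAO basis, at B3LYP-D3(BJ)/def2-SVP on the data set's geometries. For the two bonds to C8, C4-C8 has made 53% of its change in bond order at the transition state, and C6-C8 has made 65% of its change in bond order. On these two bonds: the blind forecast that C6-C8 would be further along than C4-C8 at the transition state has the numbers leaning in its favour: they put C6-C8 ahead, though not by enough on every measure for a firm call. The urea bond is the next to ask about; here N9-C4 has made 33% of its change in bond order at the transition state, and C6-C8 is further along than N9-C4 at the transition state. The calculation also gives a bond order of 1.27 for C6-N9 at the transition state. Over the ring as a whole, the three forming and breaking bonds have made 50% of their change in bond order on average, and the saddle point is central.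

Where does the charge sit in that ring? We find a charge of 0.46 e on C4 at the transition state and a charge of -0.38 e on N9.

Only now the energies, and for those we fix the convention: barriers are counted from the reactant as the data set optimised it on its own; unless something else is named they are given in electronic energy, in the gas phase, at B3LYP-D3/TZVP. Bond orders and charges are ours, at B3LYP-D3(BJ)/def2-SVP on the geometries of the RGD1 data set; the energies are that set's own, at B3LYP-D3/TZVP; the set assigned the saddle point to this reaction with a trained classifier, and it reports no path followed from it at a DFT level. For the forward step the calculation gives a barrier of 93.1 kcal/mol in electronic energy at B3LYP-D3/TZVP in the gas phase (above the reactant as the data set optimised it on its own). On that height: the blind forecast of 57.0 kcal/mol for the barrier in electronic energy at B3LYP-D3/TZVP in the gas phase (above the reactant as the data set optimised it on its own) was 36.1 kcal/mol too low. How do the two sides compare? The calculation gives a reaction energy of 24.6 kcal/mol in electronic energy at B3LYP-D3/TZVP in the gas phase (between the molecules of the two sides, each as the data set optimised it on its own). For the way back, imine and enol amide face a reverse barrier of 68.6 kcal/mol in electronic energy at B3LYP-D3/TZVP in the gas phase (above the separate products, each as the data set optimised it on its own).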